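The six-membered ring of `COC(=O)c1cc[c:1](=[O:5])[nH:8]n1` holds two adjacent nitrogen atoms. C1 is a ring carbon and carries O5 as an exocyclic oxygen, drawn with a double bond. N8 stands next to C1 in the ring and bears H8. The other ring nitrogen is bonded to N8 on one side and, on the other, to the ring carbon that carries the methyl ester group. The two remaining ring atoms are carbons that each bear a hydrogen, and they link C1 to the ester-bearing carbon. The partner is a single water molecule, `[OH2:9]`, with O9 as its oxygen and H9 as the hydrogen that moves.

Drawn with labels, the step runs `COC(=O)c1cc[c:1](=[O:5])[nH:8]n1.[OH2:9]>>COC(=O)c1cc[c:1]([OH:5])[n:8]n1.[OH2:9]`. As drawn, from left to right, this step is a tautomerisation by a 1,3-proton shift over one relay molecule. H8-O9 and O5-H9 form, and H8-N8 and O9-H9 break. C1-O5 drops to a single bond. The oxygen O9 takes up H8 from N8 and gives H9 to O5. On the right stand `COC(=O)c1cc[c:1]([OH:5])[n:8]n1`, with a hydrogen on O5 and none on N8, and a water molecule made of O9, H8 and the remaining hydrogen. The drawing leaves open what the path does with these four bonds.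

Here the level is B3LYP-D3(BJ)/ma-def2-SVP (with p functions on hydrogen) in a conductor-like polarizable continuum model of water, energies are told in electronic energy and a barrier is measured from the complex of the two partners, save where something else is named; the geometries were optimised in that medium too. Bond orders are Wiberg bond orders in the IAO basis. Along the path, the atoms to watch are H8 and H9, with the bonds they share with N8, O9 and O5. For these two hydrogens, once 5% of the stretch of the path in which the bonds change lies behind, the electronic energy at B3LYP-D3(BJ)/ma-def2-SVP (with p functions on hydrogen) in a conductor-like polarizable continuum model of water has come to 1.6 kcal/mol above the complex of the two partners; H8-O9 measures 1.75 Å (bond order 0.10), O5-H9 measures 1.71 Å (0.12), H8-N8 measures 1.04 Å (0.77), O9-H9 measures 0.99 Å (0.75).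

H8-O9 and H8-N8 are the two bonds at H8; O5-H9 and O9-H9 are the two bonds at H9. Do these bonds change together or one after the other? Along the path H8-O9 and H8-N8 change together, and along the path O5-H9 and O9-H9 change together. At what point along the stretch does each bond reach its midpoint? H8-O9 is half changed at 49% of the stretch of the path in which the bonds change, and H8-N8 is half changed at 49% of that stretch. O5-H9 is half changed at 58% of that stretch, and O9-H9 is half changed at 58% of that stretch.

Where does the transition state lie? The transition state lies at 55% of that stretch. And by the progress of the bonds themselves, where does it stand? Judged by how far the bond changes have come at the transition state, 52% on average (under 40% early, over 60% late), the transition state is central; the per cent of the stretch says where it lies on the way, which is another measure. Which of the two new bonds has come further at that point? H8-O9 is further along than O5-H9 at the transition state.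

How high is the transition state? The calculation gives a 17.4 kcal/mol barrier in electronic energy above the complex of the two partners at B3LYP-D3(BJ)/ma-def2-SVP (with p functions on hydrogen) in a conductor-like polarizable continuum model of water. Beside it stands an 18.4 kcal/mol barrier in electronic energy above the complex of the two partners at ωB97M-V/def2-TZVP//B3LYP-D3(BJ)/ma-def2-SVP (with p functions on hydrogen) in a conductor-like polarizable continuum model of water.

Back at H8 and H9, once 55% of the stretch of the path in which the bonds change lies behind, the electronic energy at B3LYP-D3(BJ)/ma-def2-SVP (with p functions on hydrogen) in a conductor-like polarizable continuum model of water has come to 17.4 kcal/mol above the complex of the two partners; H8-O9 measures 1.12 Å (bond order 0.52), O5-H9 measures 1.34 Å (0.34), H8-N8 measures 1.43 Å (0.35), O9-H9 measures 1.13 Å (0.53). The path goes on beyond the point at 55% of that stretch: the energy there is still 9.3 kcal/mol above the minimum at the product end of the path. The step as drawn has a reaction energy that comes to 8.1 kcal/mol in electronic energy between the minima at the two ends of the path at B3LYP-D3(BJ)/ma-def2-SVP (with p functions on hydrogen) in a conductor-like polarizable continuum model of water.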